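`O=C(C(F)(F)F)[C:4]#[N+:3][S-:6].FC(F)(F)/[N:2]=[CH:8]/c1ccccc1`

Two bonds have to form, C4-N2 and S6-C8, in `O=C(C(F)(F)F)[C:4]#[N+:3][S-:6].FC(F)(F)/[N:2]=[CH:8]/c1ccccc1>>O=C(C(F)(F)F)[C:4]1=[N:3][S:6][C@H:8](c2ccccc2)[N:2]1C(F)(F)F`. As drawn, C4-N3 goes from triple to double and N2-C8 drops to a single bond. The step drawn here, read from left to right, is a 1,3-dipolar cycloaddition of a nitrile sulfide to an imine. Partner A is `O=C([C:4]#[N+:3][S-:6])C(F)(F)F`, which bears N3, C4 and S6, and partner B is `FC(F)(F)/[N:2]=[CH:8]/c1ccccc1`, which bears N2 and C8.

Now the neighbours of the reacting atoms, read off the drawing. C4 carries a carbonyl group, and the far side of that carbonyl carries a trifluoromethyl group. N3 stands between C4 and S6, with a formal plus on N3 and a formal minus on S6. N2 carries a trifluoromethyl group of its own, and C8 carries a phenyl group and one hydrogen. The product has a five-membered ring holding one sulfur and two nitrogens.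

Open questions for the saddle point. How long are the two forming bonds there, and how far has each come? Where between the two ends does it lie? Which partner hands electrons to which? What does it cost to bend each partner into shape? Then, how high is the climb, and where does the step end?

Lengths to start with. The optimised saddle point has C4-N2 at 2.02 Å and S6-C8 at 2.98 Å at the transition state. For scale, the closed ring has a C4-N2 distance of 1.40 Å at the product end of the path and an S6-C8 distance of 1.89 Å. The motion across the saddle comes with a single imaginary frequency of 271i cm-1, and of the stretching of the two forming bonds in the imaginary mode, C4-N2 makes up 87%.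

Next, progress along each bond. Here by bond order is meant the Wiberg bond order in the IAO basis, by charge the IAO charge, at B3LYP-D3(BJ)/def2-SVP. The bond order of C4-N2 at the transition state, 0.33, is larger than that of S6-C8, 0.16. C4-N2 has covered 30% of the way to its product bond order at the transition state, and S6-C8 has covered 16% of the way to its product bond order. The saddle point carries a synchronicity of 0.69 at the transition state. Where on the path does this structure lie? On average the two forming bonds stand at 23% of their change in bond order at the transition state, and the transition state is early.

Which way does charge move between the partners? Partner B has given up 0.09 e of charge at the transition state, and partner A has taken up 0.09 e of charge at the transition state. At the atom that bonds to C4 there are a charge of -0.34 e on N2 at the reactant end of the path and a charge of -0.28 e on N2 at the transition state.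

On to energies, where energies are given in electronic energy with zero-point energy at ωB97M-V/def2-TZVP//B3LYP-D3(BJ)/def2-SVP in the gas phase and a barrier is counted from the complex of the two partners, unless something else is named. Bending comes at a price for each partner: the electronic distortion energy of partner B at B3LYP-D3(BJ)/def2-SVP in the gas phase, 1.9 kcal/mol, is smaller than that of partner A, 12.7 kcal/mol. Against that bending cost stands an electronic interaction energy of -17.9 kcal/mol between the two distorted partners at the transition state at B3LYP-D3(BJ)/def2-SVP in the gas phase.

And the climb itself? The calculation gives a 9.7 kcal/mol barrier at ωB97M-V/def2-TZVP//B3LYP-D3(BJ)/def2-SVP in the gas phase, in electronic energy with zero-point energy, above the complex of the two partners. The step ends in the ring, with a -33.6 kcal/mol reaction energy at ωB97M-V/def2-TZVP//B3LYP-D3(BJ)/def2-SVP in the gas phase, in electronic energy with zero-point energy, between the minima at the two ends of the path.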